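What does the ring do in the step `COc1ccccc1[C:9]1=[C:5](C)[CH2:4][O:3][C:2](=O)[CH2:8]1>>COc1ccccc1[C:9]([C:5](C)=[CH2:4])=[CH2:8].O=[C:2]=[O:3]`, and how high is its barrier?

Start with what sits on the ring, atom by atom. C9 carries a phenyl ring, and that phenyl ring has a methoxy group on the carbon next to the point of attachment. C5 carries a methyl group. C9 and C5 are joined by the ring's one carbon-carbon double bond. C4 is a methylene group between C5 and the ring oxygen O3. C2 is the carbonyl carbon of an ester group: it holds O3, a carbonyl oxygen with no label, and C8. C8 is a second methylene group, and it closes the ring back to C9. Count round: C9, C5, C4, O3, C2, C8, six atoms, a cyclic ester.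

Now look at the right side of the arrow. Two molecules stand there. One is carbon dioxide, made of C2, O3 and the carbonyl oxygen. The other is a diene with the chain C8, C9, C5, C4, whose two ends are methylene groups; the phenyl ring stays on C9 and the methyl group stays on C5. To get there from the ring, C8-C2 breaks and C4-O3 breaks. C8-C9 rises to a double bond, C5-C4 rises to a double bond, and O3-C2 rises to a double bond, which gives carbon dioxide its second carbon-oxygen double bond. C9-C5 drops to a single bond. Go round the ring once more and you see that each of its six bonds changes. The bonds to the phenyl ring and to the methyl group stay as drawn.

How high is the pass between these two sides?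

No structure was relaxed in a solvent: each number there rests on single points at the gas-phase geometries and is set against the gas phase; energies are electronic, at B3LYP-D3(BJ)/def2-SVP, the barrier counted from the minimum at the reactant end of the path; 0.5 kcal/mol or less counts as about the same. The calculation gives the loss of carbon dioxide from this ring a barrier of 37.0 kcal/mol in the gas phase. Acetonitrile lowers the barrier by 2.9 kcal/mol in the conductor-like model and lowers it by 1.8 kcal/mol in SMD. Toluene lowers the barrier by 1.4 kcal/mol in the conductor-like model and lowers it by 0.5 kcal/mol in SMD: the second counts as about the same as in the gas phase. Acetonitrile leaves the barrier 1.5 kcal/mol below where toluene leaves it, both in the conductor-like model. Charges are IAO charges. The labelled atoms are the ring atoms C9, C5, C4, O3, C2 and C8 of the reactant as drawn, and at them C8-C2 breaks, C4-O3 breaks, C8-C9 rises to a double bond, C5-C4 rises to a double bond, O3-C2 rises to a double bond and C9-C5 drops to a single bond. At the transition state the labelled atoms bear 0.30 e more charge, signs aside, than at the reactant end of the path. Of every 100 steps computed alike whose labelled atoms bear over 0.10 e more charge, signs aside, at the transition state, acetonitrile in the conductor-like model lowers the barrier in 62, leaves it about the same in 21 and raises it in 17: this step is one of the 62 with the lower barrier; in SMD acetonitrile lowers this step's barrier.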